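The forecaster could see the structures, the bonds that change, the level and the medium, and it could see no number of the calculation. What does the drawing alone offer? The step as drawn is `CCC/[CH:7]=[CH:2]/[CH2:1][N+:4](C)(C)[O-:9]>>CCC[C@H:7]([CH:2]=[CH2:1])[O:9][N:4](C)C`. The step drawn here, read from left to right, is a [2,3]-Meisenheimer rearrangement of an allylic amine oxide. On the left, N4 carries two methyl groups and a formal positive charge, O9 carries a formal negative charge, and N4 is joined to C1. C1 is joined to C2, C2 is double bonded to C7, and C7 bears the propyl group. On the right, both formal charges are gone and O9 is bonded to N4 and to C7. C1-N4 breaks and C7-O9 forms, while C2-C1 rises to a double bond and C7-C2 drops to a single bond.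

From these structures one would expect a strong driving force, since a charge-separated amine oxide would become a neutral product with an ordinary nitrogen-oxygen single bond. The forecaster reasoned that a strongly downhill step should place the saddle point nearer the reactant. It concluded that the transition state would be early. It expected C1-N4 to be only moderately stretched at that point. It also expected C7-O9 to be still long there, and somewhat longer than C1-N4. The forecaster thought that the propyl group on C7 might push C7-O9 a little longer and the barrier a little higher, and it judged the net effect on the barrier to be small. The forecaster reasoned from a typical intramolecular cyclic shift with no bond fully broken, and it inferred its barrier from that comparison.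

What length does the breaking bond reach? The reactant has C1-N4 at 1.55 Å at the reactant end of the path, and the saddle point has C1-N4 at 2.13 Å at the transition state. The forecast of 2.02 Å for C1-N4 came out 0.11 Å too short, which counts as a hit. And the forming bond? In the calculation the new bond stands as C7-O9 at 1.43 Å at the product end of the path, and the saddle point has C7-O9 at 2.19 Å at the transition state. The forecast of 2.12 Å for C7-O9 came out 0.07 Å too short, which counts as a hit.

How high is the climb to that saddle point? Unless something else is named, an energy here is a free energy (low modes after Grimme, 1 atm) at M06-2X/def2-TZVP on geometries from B3LYP-D3(BJ)/def2-SVP in the gas phase and a barrier is counted from the minimum at the reactant end of the path. The calculation gives the step a barrier of 19.9 kcal/mol at M06-2X/def2-TZVP//B3LYP-D3(BJ)/def2-SVP in the gas phase, in free energy (low modes after Grimme, 1 atm), above the minimum at the reactant end of the path. The blind forecast of 23.0 kcal/mol for the barrier in free energy (low modes after Grimme, 1 atm) above the minimum at the reactant end of the path at M06-2X/def2-TZVP//B3LYP-D3(BJ)/def2-SVP in the gas phase came out 3.1 kcal/mol too high. How do the two ends of the path compare? Next comes a reaction energy of -12.3 kcal/mol at M06-2X/def2-TZVP//B3LYP-D3(BJ)/def2-SVP in the gas phase, in free energy (low modes after Grimme, 1 atm), between the minima at the two ends of the path.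

That leaves the look of the transition state, and for that the bonds need a common measure. The bond orders are of Wiberg's kind, in the IAO basis and the charges are IAO charges, at B3LYP-D3(BJ)/def2-SVP. How many stages does the path have? The path has a single stage. The computed saddle point has a bond order of 0.36 for C1-N4 at the transition state and a bond order of 0.29 for C7-O9. Along the carbon chain stand a bond order of 1.41 for C2-C1 and a bond order of 1.51 for C7-C2. Which bond moves sooner? Along the path C1-N4 changes before C7-O9. The optimised structure carries a synchronicity of 0.67 at the transition state. C1-N4 stands at 58% of its change in bond order at the transition state, and C7-O9 stands at 29% of its change in bond order. On average the two forming and breaking bonds stand at 44% of their change in bond order. The blind forecast that the transition state would be early does not hold: this is a central transition state.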